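Bonds to settle, starting from `O=[C:6]=[C:3](F)F` and `COC(=O)C[C:9]#[C:4]C`: C3 and C6 each have to take a new bond to one of C4 and C9. C3-C6 drops to a single bond. C4-C9 is drawn triple on the left and double in the product ring. No bond breaks outright.

Who is who: C3 carries the two fluorines and C6 carries the oxygen. C4 carries the methyl group, and C9 carries the methylene that leads to the ester group. The path names come from those groups: the lighter-group carbon is C4, the heavier-group carbon is C9, and the carbonyl carbon is C6.

Two pairings are open. On the lighter-group carbon to carbonyl carbon path, C6-C4 forms and C3-C9 forms, giving `COC(=O)C[C:9]1=[C:4](C)[C:6](=O)[C:3]1(F)F`. On the heavier-group carbon to carbonyl carbon path, C6-C9 forms and C3-C4 forms, giving `COC(=O)CC1=C(C)C(F)(F)C1=O`.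

Either way the product side shows a four-membered ring with a ring carbonyl, a difluorinated carbon and one ring double bond. Going round the ring, the atoms run C3, C6, C4, C9 in the one product and C3, C4, C9, C6 in the other. The fork lies in the pairing alone: same two molecules, same four carbons, two new bonds on each path.

Open questions for these notes. How far has each new bond come at its transition state? Of the two new bonds on a path, which has come further? How high is each barrier, and can the two be told apart? What differs between the two transition states?

By bond order is meant the Wiberg bond order in the IAO basis, at B3LYP-D3(BJ)/def2-SVP.

Take the C6-C4 pairing up to its transition state: C6-C4 has made 36% of its change in bond order at the transition state of the lighter-group carbon to carbonyl carbon path, and C3-C9 has made 8% of its change in bond order. Then the C6-C9 pairing, same two questions: C6-C9 has made 31% of its change in bond order at the transition state of the heavier-group carbon to carbonyl carbon path, and C3-C4 has made 6% of its change in bond order.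

With both transition states in hand, the heights come next. Unless the sentence names something else, read every energy as electronic energy at ωB97M-V/def2-TZVP on geometries from B3LYP-D3(BJ)/def2-SVP in the gas phase and every barrier as measured from the separated molecules. As for the two heights, the barrier in electronic energy above the separated molecules at ωB97M-V/def2-TZVP//B3LYP-D3(BJ)/def2-SVP in the gas phase on the heavier-group carbon to carbonyl carbon path, 3.3 kcal/mol, and that on the lighter-group carbon to carbonyl carbon path, 3.9 kcal/mol, are about the same. Setting them side by side, the barrier in electronic energy above the separated molecules at ωB97M-V/def2-TZVP//B3LYP-D3(BJ)/def2-SVP in the gas phase of the lighter-group carbon to carbonyl carbon path and that of the heavier-group carbon to carbonyl carbon path lie 0.6 kcal/mol apart, which counts as about the same. On the verdict, the heavier-group carbon to carbonyl carbon path and the lighter-group carbon to carbonyl carbon path lie too close to name a winner.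

Back to the structures. C6-C4 and C6-C9 both end at the carbonyl carbon C6, and C3-C9 and C3-C4 both end at C3, the carbon with the two fluorines. Which new bond has come further on each path? At the transition state of the lighter-group carbon to carbonyl carbon path, C6-C4 is further along than C3-C9, and at the transition state of the heavier-group carbon to carbonyl carbon path, C6-C9 is further along than C3-C4.

Where does each transition state stand along its path? The transition state is early in both paths. And the two paths side by side, on mean progress and synchronicity? The two paths are about the same in the mean share of their change in bond order that the two forming bonds have made and the synchronicity, all at the transition state.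

Now the product side, the two rings drawn above. The reaction energy in electronic energy between the separate, relaxed molecules of the two sides at ωB97M-V/def2-TZVP//B3LYP-D3(BJ)/def2-SVP in the gas phase on the heavier-group carbon to carbonyl carbon path, -76.8 kcal/mol, and that on the lighter-group carbon to carbonyl carbon path, -75.9 kcal/mol, are about the same.

To keep beside the barriers already noted, the barrier in electronic energy above the separated molecules at B3LYP-D3(BJ)/def2-SVP in the gas phase on the heavier-group carbon to carbonyl carbon path, -1.0 kcal/mol, and that on the lighter-group carbon to carbonyl carbon path, -0.8 kcal/mol, are about the same.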